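`CC(C)(C)[C@H:8]1[C:7](=O)[CH:1]=[C:4]1C(F)(F)F`

Question: which bonds of this cyclobutenone change in the step drawn below, and how high is its barrier?

The reactant carries a tert-butyl group on C8 and a trifluoromethyl group on C4, and the reaction with its labels is `CC(C)(C)[C@H:8]1[C:7](=O)[CH:1]=[C:4]1C(F)(F)F>>CC(C)(C)/[CH:8]=[C:4](/C(F)(F)F)[CH:1]=[C:7]=O`. C8 also bears one hydrogen and is the stereocentre of the reactant. Its ring neighbour C7 is the carbonyl carbon. C1, the other ring neighbour of C7, bears one hydrogen and is joined to C4 by the one carbon-carbon double bond of the reactant. The ring as drawn has four atoms, all of them carbon.

Now compare the two sides atom by atom. In the product C7 and C8 share no bond, so the ring is gone and a chain runs C8, C4, C1, C7 from the tert-butyl end to the oxygen. C7-C8 breaks. C7-C1 rises to a double bond, and C7 keeps its oxygen, so it ends as the central carbon of a ketene. C4-C8 rises to a double bond. C1-C4 drops to a single bond. One bond breaks, none forms, and three bonds change order along the same chain. No atom is added or lost, so the step is the isomerisation of one molecule, and the product is a vinylketene.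

The trifluoromethyl group stays on C4 and the tert-butyl group stays on C8. C8 ends as a double-bond carbon that still bears its hydrogen, so the stereocentre of the reactant is gone. As drawn, the tert-butyl group and the trifluoromethyl group stand trans across C4-C8, which places the tert-butyl group cis to the arm that carries C1. What the drawings leave open is the height of the barrier.

No structure was relaxed in a solvent: each number there rests on single points at the gas-phase geometries and is set against the gas phase; energies are electronic, at B3LYP-D3(BJ)/def2-SVP, the barrier counted from the minimum at the reactant end of the path; 0.5 kcal/mol or less counts as about the same. The calculation finds for this ring opening a barrier of 30.3 kcal/mol in the gas phase. In the conductor-like model acetonitrile raises the barrier by 1.0 kcal/mol and toluene raises it by 0.6 kcal/mol. In SMD acetonitrile raises the barrier by 1.3 kcal/mol and toluene raises it by 0.8 kcal/mol. Which of the two continuum models is used, the conductor-like one or SMD, moves the barrier by no more than 0.5 kcal/mol for either solvent. By charge is meant the IAO charge. The labelled atoms are C1, C4, C7 and C8 of the drawn ring: C7-C8 breaks, C7-C1 rises to a double bond, C4-C8 rises to a double bond, and C1-C4 drops to a single bond. The labelled atoms bear 0.16 e more charge, whatever its sign, at the transition state than at the reactant end of the path. Take 100 steps computed alike whose labelled atoms bear over 0.10 e more charge, signs aside, at the transition state: acetonitrile in the conductor-like model lowers the barrier in 64 of them, leaves it about the same in 20 and raises it in 16; this step is among the 16 with the higher barrier; in SMD acetonitrile raises this step's barrier.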